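Note to self: two bonds to track in `CC(C)O[C:6]1=[CH:4][CH:7]=[CH:2][C@@H:5]1[SiH3:9]>>CC(C)O[C:6]1=[CH:5][C@@H:2]([SiH3:9])[CH:7]=[CH:4]1`: Si9-C2 has to form and Si9-C5 has to break.

As drawn, from left to right, this step is a [1,5]-sigmatropic shift of a silyl group around a cyclopentadiene ring.

Reading the labels, C5, C6, C4, C7 and C2 make up a five-membered carbon ring on both sides of the arrow. In the reactant, C5 carries the silyl group and one hydrogen, and it is bonded to C6 and C2. C6 carries the isopropoxy group, and that group stays put. So the silyl group has to pass from C5 to C2, the other ring neighbour of C5. The ring double bonds have to shift with it. C5-C6 rises to a double bond and C7-C4 rises to a double bond, while C2-C7 drops to a single bond and C4-C6 drops to a single bond. In the product, C2 carries the silyl group and one hydrogen.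

Now the energies. The saddle point and the minima on both sides were optimised at B3LYP-D3(BJ)/def2-SVP, and every other level in these notes is a single point on those geometries. How high is the barrier for this silyl shift? How much does that number differ when the level changes and the structures do not? And where does the product lie against the reactant?

For these notes, unless the sentence names something else, read every energy as electronic energy at B3LYP-D3(BJ)/def2-SVP in the gas phase and every barrier as measured from the reactant at its lowest located minimum. The silyl group gets from C5 to C2 over a 16.9 kcal/mol barrier at B3LYP-D3(BJ)/def2-SVP in the gas phase, in electronic energy, above the reactant at its lowest located minimum. On those same structures, the first single point gives a 16.3 kcal/mol barrier at B3LYP-D3(BJ)/def2-TZVP//B3LYP-D3(BJ)/def2-SVP in the gas phase, in electronic energy, above the reactant at its lowest located minimum. The second comes to a 13.2 kcal/mol barrier at PBE0-D3(BJ)/def2-TZVP//B3LYP-D3(BJ)/def2-SVP in the gas phase, in electronic energy, above the reactant at its lowest located minimum. The third yields a 15.4 kcal/mol barrier at M06-2X/6-311+G(d,p)//B3LYP-D3(BJ)/def2-SVP in the gas phase, in electronic energy, above the reactant at its lowest located minimum.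

Next, the two ends of the path, product against reactant. The optimised pair has a 0.4 kcal/mol reaction energy at B3LYP-D3(BJ)/def2-SVP in the gas phase, in electronic energy, between the reactant and the product, each at its lowest located minimum. The first single point on that pair gives a -0.1 kcal/mol reaction energy at B3LYP-D3(BJ)/def2-TZVP//B3LYP-D3(BJ)/def2-SVP in the gas phase, in electronic energy, between the reactant and the product, each at its lowest located minimum. The second comes to a -0.3 kcal/mol reaction energy at PBE0-D3(BJ)/def2-TZVP//B3LYP-D3(BJ)/def2-SVP in the gas phase, in electronic energy, between the reactant and the product, each at its lowest located minimum. The third yields a 0.3 kcal/mol reaction energy at M06-2X/6-311+G(d,p)//B3LYP-D3(BJ)/def2-SVP in the gas phase, in electronic energy, between the reactant and the product, each at its lowest located minimum.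

Back to the barrier for the shifts, each single point against the geometry's own level, in the order used so far. Starting with the first pair, set against B3LYP-D3(BJ)/def2-SVP, B3LYP-D3(BJ)/def2-TZVP//B3LYP-D3(BJ)/def2-SVP moves the barrier, counted from the reactant at its lowest located minimum, by 0.6 kcal/mol: the two values count as about the same; both barriers are in electronic energy in the gas phase. For the second single point, set against B3LYP-D3(BJ)/def2-SVP, PBE0-D3(BJ)/def2-TZVP//B3LYP-D3(BJ)/def2-SVP lowers the barrier, counted from the reactant at its lowest located minimum, by 3.7 kcal/mol; both barriers are in electronic energy in the gas phase. And for the third, set against B3LYP-D3(BJ)/def2-SVP, M06-2X/6-311+G(d,p)//B3LYP-D3(BJ)/def2-SVP lowers the barrier, counted from the reactant at its lowest located minimum, by 1.5 kcal/mol; both barriers are in electronic energy in the gas phase.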